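Let us begin with what our forecaster had on the board: the two structures, the bonds that change, the level of theory, the medium and the question asked. What it lacked was any number from the calculation, so everything it offered came from reading the drawing. We put the same drawing up for ourselves: `c1ccc([C:1]#[N+:5][S-:2])cc1.c1coc([CH:9]=[CH2:6])n1>>c1ccc([C:1]2=[N:5][S:2][C@@H:9](c3ncco3)[CH2:6]2)cc1`. The step drawn here, read from left to right, is a 1,3-dipolar cycloaddition of a nitrile sulfide to an alkene. Partner A is `[S-:2][N+:5]#[C:1]c1ccccc1`, which bears C1, S2 and N5, and partner B is `[CH2:6]=[CH:9]c1ncco1`, which bears C6 and C9.

Let us stay with the drawing for a moment. In partner A a chain runs from C1, which carries the phenyl ring, through N5 to S2. N5 bears the formal positive charge and S2 the formal negative one. In partner B a vinyl group hangs on the oxazole ring: C9 is attached to that ring, and C6 is the methylene end. Two bonds form, C1-C6 and S2-C9. We draw C1-N5 triple on the left and double on the right, and C6-C9 double on the left and single on the right. The product as drawn holds a five-membered ring.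

Now we follow the forecaster from these structures. The forecaster reasoned that a high-energy, short-lived dipole should add to the alkene easily. It reasoned that trading two pi bonds for two sigma bonds would make the step strongly exothermic. The forecaster argued that a ring holding a stable carbon-nitrogen double bond would add to that, so the transition state should come early. The forecaster concluded that both new contacts should stay stretched well beyond their final single-bond values. It expected C1-C6 to be the tighter contact at the transition state. The large radius of sulfur should stretch S2-C9 further still.

We turn to the calculation. For everything that comes next, the level is ωB97M-V/def2-TZVP//B3LYP-D3(BJ)/def2-SVP in the gas phase, the energies are given in electronic energy and a barrier is counted from the separated molecules, unless something else is named. How far apart do the two ends of the path lie? Between the two sides of the drawing stands a -50.1 kcal/mol reaction energy at ωB97M-V/def2-TZVP//B3LYP-D3(BJ)/def2-SVP in the gas phase, in electronic energy, between the separate, relaxed molecules of the two sides. And how high is the climb? We open with a barrier of 2.1 kcal/mol at B3LYP-D3(BJ)/def2-SVP in the gas phase, in electronic energy, above the separated molecules. The figure to carry forward is a barrier of 7.2 kcal/mol at ωB97M-V/def2-TZVP//B3LYP-D3(BJ)/def2-SVP in the gas phase, in electronic energy, above the separated molecules. The blind forecast of 9.5 kcal/mol for the barrier in electronic energy above the separated molecules at ωB97M-V/def2-TZVP//B3LYP-D3(BJ)/def2-SVP in the gas phase was 2.3 kcal/mol too high.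

What does that climb cost each partner? The electronic distortion energy of partner B at B3LYP-D3(BJ)/def2-SVP in the gas phase, 3.9 kcal/mol, is smaller than that of partner A, 12.4 kcal/mol. Against that distortion stands an electronic interaction energy of -14.1 kcal/mol between the two distorted partners at the transition state at B3LYP-D3(BJ)/def2-SVP in the gas phase. On the frontier orbitals, the gap from the HOMO of partner A to the LUMO of partner B at B3LYP-D3(BJ)/def2-SVP, 4.4 eV, and the gap from the HOMO of partner B to the LUMO of partner A at B3LYP-D3(BJ)/def2-SVP, 4.4 eV, are about the same.

We move to the saddle point itself, which carries a single imaginary frequency of 318i cm-1. Of the stretching of the two forming bonds in the imaginary mode, C1-C6 makes up 82%. The new carbon-carbon contact gives C1-C6 measuring 2.22 Å at the transition state. The forecast of 2.20 Å for C1-C6 was 0.02 Å too short, which counts as a hit. On the sulfur side we find S2-C9 measuring 2.87 Å. The forecast of 2.55 Å for S2-C9 was 0.32 Å too short. For scale, the path ends with C1-C6 measuring 1.52 Å at the product end of the path and S2-C9 measuring 1.88 Å.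

One convention goes on the board now: by bond order is meant the Wiberg bond order in the IAO basis, by charge the IAO charge, at B3LYP-D3(BJ)/def2-SVP. The saddle point carries a C1-C6 bond order of 0.29 at the transition state and an S2-C9 bond order of 0.19. Beside them stand a C1-N5 bond order of 2.12 and a C6-C9 bond order of 1.60. For the charges we look at sulfur: S2 starts from a charge of -0.11 e on S2 at the reactant end of the path and reaches a charge of 0.03 e on S2 at the transition state. Between the partners, partner A has given up 0.04 e of charge at the transition state, and partner B has taken up 0.04 e of charge at the transition state.

Where on the path does all this stand? C1-C6 has covered 29% of the way to its product bond order at the transition state, and S2-C9 has covered 20% of the way to its product bond order. On average the two forming bonds stand at 25% of their change in bond order. The blind forecast that the transition state would be early holds: the transition state is early.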